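For `C/[C:1](O)=[C:8](/C)N[CH:7]=O>>C[CH:1](O)[C:8]1(C)N[C:7]1=O`, where C1-H7 and C8-C7 form and C7-H7 breaks, what is the barrier of the step?

The bonds that change in this step: a carbon-carbon bond forms, a carbon-hydrogen bond forms, a carbon-hydrogen bond breaks and a carbon-carbon double bond becomes a single bond; the members of its class, steps that start from one molecule, drawn from a public data set and recomputed here, share this pattern. Of a structure only the changing bonds, and which of them have an atom in common, decide on membership; 9 non-hydrogen atoms is the largest member's size.

The reactant is an open-chain enol that is also a formamide. C1 bears a methyl group and a hydroxyl group and is double-bonded to C8, which bears a second methyl group and the amide nitrogen. That nitrogen carries one hydrogen and is joined to C7, the formyl carbon, which bears the carbonyl oxygen and H7. In the step H7 passes from C7 to C1, C8-C7 closes a ring, and C1-C8 drops to a single bond. At the saddle point the reacting atoms C1, C8, C7 and H7 form a ring of four atoms. New in the product is a three-membered lactam ring made up of C8, the nitrogen and C7. C1 now bears the former H7, and C8 now bears C7 in addition to its methyl group, C1 and the nitrogen.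

Barriers from the minimum at the reactant end of the path, in electronic energy, in the gas phase, on geometries optimised at B3LYP-D3(BJ)/def2-SVP. This step's barrier is 91.7 kcal/mol at M06-2X/def2-TZVP and 91.4 kcal/mol at ωB97M-V/def2-TZVP: it moves by -0.3 kcal/mol. Of its class 53 steps are computed alike: for them that move has a median of -0.5 kcal/mol, and eight of ten lie between -2.0 kcal/mol and +0.8 kcal/mol: this step lies inside that span. In the median the class hardly moves, by -0.5 kcal/mol: what matters is the allowance; take the barrier at M06-2X/def2-TZVP of a next step computed alike and add the median of its class; the barrier at ωB97M-V/def2-TZVP should lie within 1.5 kcal/mol of that: it held in eight of ten or more of these steps. This step's own barriers, 91.7 kcal/mol at M06-2X/def2-TZVP and 91.4 kcal/mol at ωB97M-V/def2-TZVP, differ by 0.3 kcal/mol; the class's median added gives a sum of 91.2 kcal/mol, 0.2 kcal/mol away: within the allowance. This step is itself among the 53 steps counted.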